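`C[S:8]C.Fc1cc(F)cc([C:1](=[O:4])[O:3][OH:5])c1`

The sulfur atom S8 carries two methyl groups and nothing else. Its partner is a peroxy acid. The carbonyl carbon C1 stands on a benzene ring with two fluorine atoms, both meta to C1. C1 also holds the carbonyl oxygen O4 and the oxygen O3; O3 bears O5, and O5 bears H5. Neither the ring carbons, the fluorine atoms nor the methyl carbons carry a label.

Which structures stand on the two sides? The reaction as drawn is `C[S:8]C.Fc1cc(F)cc([C:1](=[O:4])[O:3][OH:5])c1>>C[S:8](C)=[O:5].Fc1cc(F)cc([C:1]([OH:4])=[O:3])c1`. All four structures are neutral, with no formal charge on any atom.

What does S8 take up? In the sulfoxide `C[S:8](C)=[O:5]`, S8 has three neighbours: its two methyl carbons and O5. O5 is the outer oxygen of the peroxy chain of `[O:4]=[C:1]([O:3][OH:5])c1cc(F)cc(F)c1`, the one that bears H5. So S8-O5 forms and O5-O3 breaks.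

Where does the hydrogen end up? O5 bears no hydrogen in the sulfoxide, and the former H5 stands on O4 in the carboxylic acid `[O:3]=[C:1]([OH:4])c1cc(F)cc(F)c1`. So O5-H5 breaks and H5-O4 forms. That makes two bonds that form and two that break, and O5 ends with S8 as its one neighbour.

What becomes of the carbonyl group? C1 keeps its three neighbours: the ring carbon, O3 and O4. In the acid as drawn, O3 is the doubly bonded oxygen and O4 the hydroxyl oxygen. O3-C1 rises to a double bond and C1-O4 drops to a single bond, so the two oxygen atoms on C1 exchange their roles. O3 ends with C1 as its one neighbour, and O4 holds both C1 and the former H5. All six changes belong to one step, and so to one saddle point.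

How high does that saddle point stand?

Energies are electronic, at B3LYP-D3(BJ)/def2-SVP; the barrier is counted from the complex of the two partners; each number in a solvent rests on single points at the gas-phase geometries and is set against the gas phase; 0.5 kcal/mol or less counts as about the same. The calculation gives this step a barrier of 11.4 kcal/mol in the gas phase.

The conductor-like model lowers the barrier by 3.8 kcal/mol in acetonitrile and lowers it by 2.0 kcal/mol in toluene. SMD lowers the barrier by 2.7 kcal/mol in acetonitrile and lowers it by 1.4 kcal/mol in toluene. For acetonitrile SMD leaves the barrier 1.1 kcal/mol above the conductor-like model's, the larger of the two gaps between the models.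

Charges are IAO charges. The named atoms are S8, C1, O3, O4, O5 and H5 as drawn: at them S8-O5 and H5-O4 form, O5-H5 and O5-O3 break, O3-C1 rises to a double bond and C1-O4 drops to a single bond. The named atoms bear 0.62 e more charge, whatever its sign, at the transition state than at the reactant end of the path. Of every 100 steps computed alike whose named atoms bear over 0.10 e more charge, signs aside, at the transition state, acetonitrile in the conductor-like model lowers the barrier in 62, leaves it about the same in 21 and raises it in 17: this step is one of the 62 with the lower barrier; in SMD acetonitrile lowers this step's barrier.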